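`N[C@H:1]1[C:6](=O)[N:7](O)[CH2:12]1>>N[CH:1]=[CH2:12].O=[C:6]=[N:7]O` is the first reaction, and `[H]/N=C(/N)[C:13](=[CH2:2])[CH2:14][O:11][CH3:3]>>[H]/N=C(/N)[C:13]([CH3:2])=[CH2:14].[O:11]=[CH2:3]` is the second reaction. How close do the barriers of the split of the four-membered cyclic amide into two fragments and of the loss of formaldehyde from the methyl ether lie, taken once in electronic energy and once in free energy?

A sceptic trusts a drawing once it has been counted, atom by atom, and the count opens with the reactant of the first reaction, `N[C@H:1]1[C:6](=O)[N:7](O)[CH2:12]1`. Four atoms make up its ring: C1, C6, N7 and C12. C1 carries an amino group and one hydrogen, and it is a stereocentre as drawn. C6 is the carbonyl carbon, with its oxygen doubly bonded. N7 is the ring nitrogen of the amide, joined to C6, and it carries a hydroxyl group. C12 is a methylene, joined to N7 on one side and to C1 on the other. The molecule holds seven heavy atoms and six bonds to hydrogen: two on the amino nitrogen, one on C1, one on the hydroxyl oxygen, two on C12. No atom bears a formal charge.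

Now the changes, bond by bond. C1-C6 breaks. C12-N7 breaks. These two ring bonds share no atom, and the ring comes apart into two fragments with two ring atoms each. The other two ring bonds stay in place, and each changes its order: C1-C12 rises to a double bond, and N7-C6 rises to a double bond. What comes out is `N[CH:1]=[CH2:12]`, an alkene with the amino group still on C1, and `O=[C:6]=[N:7]O`, a short chain in which C6 has two double bonds, one to its oxygen and one to N7, while the hydroxyl group stays on N7. The stereocentre at C1 is gone: in the alkene C1 has three neighbours. The ledger closes: seven heavy atoms go in, three and four come out. Hydrogen takes no part in the changes: the six bonds to hydrogen are still six, five in the alkene and one on the hydroxyl group. Drawn double bonds go from one to three. At the transition state the reacting atoms form a ring of four atoms, and every bond around that ring changes.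

The second reaction gets the same audit. Its reactant, `[H]/N=C(/N)[C:13](=[CH2:2])[CH2:14][O:11][CH3:3]`, has no ring at all. An amidine group, whose carbon bears an imine nitrogen with its hydrogen and an amino group, stands on C13. C13 has a double bond to the methylene C2 and a single bond to the methylene C14. C14 is joined to the ether oxygen O11, and O11 to the methyl carbon C3, one of whose three hydrogens is named H3. The molecule holds eight heavy atoms and ten bonds to hydrogen: one on the imine nitrogen, two on the amino nitrogen, two each on C2 and C14, three on C3. Again no atom bears a formal charge. The amidine group carries no label and reads the same on both sides of the arrow.

Bond by bond once more. C3-H3 breaks. C14-O11 breaks. C2-H3 forms. H3 has moved from the methyl carbon to the other end of the chain of reacting atoms. Three other bonds change their order as drawn: C3-O11 rises to a double bond, C14-C13 rises to a double bond, and C13-C2 drops to a single bond. What comes out is `[H]/N=C(/N)[C:13]([CH3:2])=[CH2:14]`, in which C2 now stands as a methyl group and C14 as a methylene doubly bonded to C13, and `[O:11]=[CH2:3]`, formaldehyde, built from C3 and O11. The ledger closes here too: eight heavy atoms go in, six and two come out. The ten bonds to hydrogen are still ten, eight in the amidine fragment and two in formaldehyde, although one of them now stands between different atoms. Drawn double bonds go from two to three. At the transition state the reacting atoms form a ring of six atoms, C2, C13, C14, O11, C3 and H3, and every bond around that ring changes.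

Side by side, what do the drawings allow a sceptic to claim? Each reaction takes one neutral molecule and gives two neutral molecules. Each ends with three drawn double bonds. Each changes every bond around its ring of reacting atoms. The differences are many. The first reaction starts from a ring, the second from an open chain. The first holds a carbonyl group and a hydroxyl group, the second an ether oxygen and an amidine group. The first reaction loses a carbon-carbon bond and a carbon-nitrogen bond, the second a carbon-oxygen bond and a carbon-hydrogen bond. A bond between atoms that were apart at the start appears in the second reaction alone.

Read against the two drawings, one or more of the bonds that form or break in the second reaction end at a hydrogen atom, in the first reaction none does; both start from one molecule and end as more than one; the two are paired because their electronic barriers lie within 5.0 kcal/mol, their heavy atoms within three, they share no molecule and are not of one class.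

Each barrier is counted from the minimum at the reactant end of the path; all stand at ωB97M-V/def2-TZVP on geometries from B3LYP-D3(BJ)/def2-SVP in the gas phase. Temperature 298.15 K; zero-point and thermal terms from a frequency calculation at B3LYP-D3(BJ)/def2-SVP.

The barrier of the first reaction, kind by kind, in kcal/mol: 48.5 (electronic energy), 46.0 (with zero-point energy), 46.1 (enthalpy), 46.1 (free energy, harmonic, 1 atm), 46.0 (free energy, low modes after Grimme, 1 M).

From electronic energy to free energy, the second reaction's barrier in kcal/mol reads 49.0 (electronic energy), 44.6 (zero-point energy added), 44.3 (enthalpy), 45.2 (free energy, harmonic, 1 atm), 45.1 (free energy, low modes after Grimme, 1 M).

Moving the standard state from 1 atm to 1 M leaves both free-energy barriers as they are: in each reaction one species goes in and one saddle point comes out. The low modes' treatment after Grimme moves the first reaction's barrier by about 0.0 and the second's by about -0.1 kcal/mol in the last step, apart from the standard state.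

The two barriers lie within 1.0 kcal/mol of each other at both ends of the series, in electronic energy and in free energy (low modes after Grimme, 1 M). Step by step, the first reaction's barrier less the second's changes by +1.9 with zero-point energy, by +0.4 on the way to enthalpy, by -0.9 on the way to free energy and by 0.0 kcal/mol in the last step: together +1.4 kcal/mol, from -0.5 kcal/mol in electronic energy to +0.9 kcal/mol in free energy (low modes after Grimme, 1 M); a plus raises the first reaction's barrier against the second's. The largest of the four parts is that of zero-point energy; among pairs of this kind (a hydrogen at the changing bonds in one reaction alone; both from one molecule to more than one) drawn as this one is, computed alike, in which one step leads at all, it is that step in 81 of every 100; the parts of zero-point energy and of the step to free energy have opposite signs. Adding zero-point energy moves the second reaction's barrier by -4.4 and the first reaction's by -2.5 kcal/mol: the second reaction's step is the lower by 1.9 kcal/mol.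

In the second reaction as drawn, C3-H3 breaks in the methyl group that O11 carries at the end of the ether.

In the calculation, above 2,500 cm-1 the first reaction has six modes in the reactant and six at the saddle point, the second ten and nine; in both the first count equals the number of bonds to hydrogen atoms; the second reaction has one such mode fewer at its saddle point and one bond to hydrogen that breaks, C3-H3; the first reaction has none fewer and none that breaks.

For the bonds to hydrogen drawn in each molecule and for everything else, the modes above 2,500 cm-1 move the first reaction's barrier by +0.7 and the second's by -4.2 kcal/mol: the second reaction's part is the lower by 4.9 kcal/mol; all other modes together move the first's by -3.2 and the second's by -0.2 kcal/mol.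

Put the split of the four-membered ring beside the loss of formaldehyde, and in this pair, as in 82 of 100 of its kind, the lower zero-point step is that of the reaction with a hydrogen among the atoms whose bonds form or break; here every pair of the kind is counted, whichever step leads, and only the two zero-point steps are compared.

Stretches of bonds to hydrogen make up the modes above 2,500 cm-1; the second reaction's saddle point has one such stretch fewer than the reactant, that of the bond to hydrogen that breaks, and that stretch's zero-point energy comes off the barrier; all other modes together take back 3.0 kcal/mol of the 4.9 kcal/mol that the modes above 2,500 cm-1 put between the two zero-point steps.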